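`COC(=O)C[C:2](=[CH2:5])[CH2:3][O:9][S@@:6](C)=O`

Look for C5-S6, the bond to be made, and C3-O9, the bond to be broken, in this reaction: `COC(=O)C[C:2](=[CH2:5])[CH2:3][O:9][S@@:6](C)=O>>COC(=O)C[C:2]([CH2:5][S@:6](C)(=O)=[O:9])=[CH2:3]`. The step drawn here, read from left to right, is a [2,3] rearrangement of an allyl sulfinate to an allyl sulfone. What do you have on the left? C2 is doubly bonded to the methylene carbon C5 and singly bonded to the methylene carbon C3, and C3 carries O9. O9 is singly bonded to S6, and S6 bears a methyl group and a second oxygen, drawn double. C2 also carries a methylene group that leads to a methyl ester. And on the right? C5 now carries S6, and C3 stands as a terminal methylene. S6 holds two doubly bonded oxygens, O9 among them, along with its methyl group. What else has to change? C2-C3 rises to a double bond, C5-C2 drops to a single bond, and O9-S6 rises to a double bond. Which atoms take part at the saddle point? There C5, C2, C3, O9 and S6 form a ring of five atoms. Every structure stays as optimised in the gas phase; a solvent model changes the energy alone; barriers are told in electronic energy, at B3LYP-D3(BJ)/def2-SVP; barriers are heights above the reactant at its lowest located minimum. From the gas phase to a conductor-like polarizable continuum model of toluene this step's barrier goes from 38.0 kcal/mol to 36.3 kcal/mol: the change of medium shifts the barrier by -1.7 kcal/mol. Across the 96 steps counted in this class, a median shift of -1.7 kcal/mol is found, and a span of -2.4 kcal/mol to -1.4 kcal/mol for eight of ten; this step is one of the counted; it lies within that span. When a further step of the class is taken up, the barrier in the conductor-like model of toluene is estimated as the one in the gas phase less 1.7 kcal/mol; that estimate has a margin of 0.7 kcal/mol (so far does the span reach from its median); the margin takes up the spread of the shift: how near a continuum model comes to a real solvent is another matter. Put to this step, the rule gives 38.0 kcal/mol less 1.7 kcal/mol, or 36.3 kcal/mol: to the tenth the barrier computed in the conductor-like model of toluene; without the 1.7 kcal/mol of the rule the gap is 1.7 kcal/mol.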